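`CC(C)[N+:6](=[CH2:7])[B-:5](F)(F)[CH2:1]/[CH:9]=[CH:8]/C`

I start with the atoms. N6 carries an isopropyl group and is double-bonded to the methylene carbon C7. B5 sits on N6 and carries two fluorines and a carbon chain, C1, C9, C8, with the double bond between C9 and C8 and a methyl group on C8. N6 bears the formal positive charge, B5 the formal negative one. I write out the step: `CC(C)[N+:6](=[CH2:7])[B-:5](F)(F)[CH2:1]/[CH:9]=[CH:8]/C>>CC(C)[N:6]([CH2:7][C@H:8](C)[CH:9]=[CH2:1])[B:5](F)F`. The step drawn here, read from left to right, is a transfer of the allyl group from boron to the imine carbon within the adduct of an allylborane with an imine, over a ring of six, giving an aminoborane.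

I compare both sides. C8-C7 forms and C1-B5 breaks. C9-C1 rises to a double bond. C8-C9 drops to a single bond, and so does N6-C7. The ring of reacting atoms has six members: C7, C8, C9, C1, B5, N6. At the saddle point they lie roughly as in the boat form of cyclohexane.

Now my questions. How high is that saddle point? How far does its number move with the kind of energy? How far with the level of theory? Where does the step end?

I fix a convention: unless something else is named, barriers are counted from the reactant at its lowest located minimum and given in electronic energy, in the gas phase, at ωB97M-V/def2-TZVP//B3LYP-D3(BJ)/def2-SVP. On that footing the calculation gives an 18.7 kcal/mol barrier at ωB97M-V/def2-TZVP//B3LYP-D3(BJ)/def2-SVP in the gas phase, in electronic energy, above the reactant at its lowest located minimum. One rung on, I have an 18.9 kcal/mol barrier at ωB97M-V/def2-TZVP//B3LYP-D3(BJ)/def2-SVP in the gas phase, in electronic energy with zero-point energy, above the reactant at its lowest located minimum.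

Enthalpy is the next rung. The enthalpy of activation is the enthalpy of the saddle point minus that of the reactant. For this step I write down an 18.1 kcal/mol barrier at ωB97M-V/def2-TZVP//B3LYP-D3(BJ)/def2-SVP in the gas phase, in enthalpy, above the reactant at its lowest located minimum. Free energy comes next, and I note a 20.5 kcal/mol barrier at ωB97M-V/def2-TZVP//B3LYP-D3(BJ)/def2-SVP in the gas phase, in free energy (harmonic, 1 atm), above the reactant at its lowest located minimum. I change the treatment of the low modes and get a 19.9 kcal/mol barrier at ωB97M-V/def2-TZVP//B3LYP-D3(BJ)/def2-SVP in the gas phase, in free energy (low modes after Grimme, 1 atm), above the reactant at its lowest located minimum. I change the standard state and have a 20.5 kcal/mol barrier at ωB97M-V/def2-TZVP//B3LYP-D3(BJ)/def2-SVP in the gas phase, in free energy (harmonic, 1 M), above the reactant at its lowest located minimum. With both changes in place, I arrive at a 19.9 kcal/mol barrier at ωB97M-V/def2-TZVP//B3LYP-D3(BJ)/def2-SVP in the gas phase, in free energy (low modes after Grimme, 1 M), above the reactant at its lowest located minimum.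

Now I keep the geometries and change the level. The barrier in electronic energy above the reactant at its lowest located minimum in the gas phase, always with the saddle point and the minima on both sides as optimised at B3LYP-D3(BJ)/def2-SVP, comes to 14.1 kcal/mol at B3LYP-D3(BJ)/def2-SVP, 16.4 kcal/mol at M06-2X/6-31G(d), 17.3 kcal/mol at ωB97X-D/def2-SVP, 18.4 kcal/mol at ωB97X-D/def2-TZVP and 18.7 kcal/mol at ωB97M-V/def2-TZVP. I take the shifts one at a time, each from the geometry's own level. First, going from B3LYP-D3(BJ)/def2-SVP to M06-2X/6-31G(d)//B3LYP-D3(BJ)/def2-SVP, in electronic energy in the gas phase, raises the barrier, counted from the reactant at its lowest located minimum, by 2.3 kcal/mol. Next, going from B3LYP-D3(BJ)/def2-SVP to ωB97X-D/def2-SVP//B3LYP-D3(BJ)/def2-SVP, in electronic energy in the gas phase, raises the barrier, counted from the reactant at its lowest located minimum, by 3.2 kcal/mol. Last, going from B3LYP-D3(BJ)/def2-SVP to ωB97X-D/def2-TZVP//B3LYP-D3(BJ)/def2-SVP, in electronic energy in the gas phase, raises the barrier, counted from the reactant at its lowest located minimum, by 4.3 kcal/mol.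

That leaves the end of the step. The path shows a -21.8 kcal/mol reaction energy at B3LYP-D3(BJ)/def2-SVP in the gas phase, in electronic energy, between the minima at the two ends of the path. The step has a -23.3 kcal/mol reaction energy at ωB97M-V/def2-TZVP//B3LYP-D3(BJ)/def2-SVP in the gas phase, in electronic energy, between the minima at the two ends of the path.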